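`C#[C:9][C:6](=O)[NH:5][C:8](=O)O`

Notes to self, reading the drawing. The reacting atoms are a chain of four: C9, C6, N5, C8. C9 is the inner carbon of a terminal alkyne, with its triple bond to the end carbon. C6 is an amide carbonyl carbon, holding its oxygen by a double bond. N5 carries one hydrogen and links C6 to C8, and C8 is the carbonyl carbon of a carbamic acid group, with a double-bonded oxygen and a hydroxyl group. The reaction as drawn: `C#[C:9][C:6](=O)[NH:5][C:8](=O)O>>C#[C:9][C:8](=O)O.O=[C:6]=[NH:5]`.

A carbon-carbon bond forms, a carbon-carbon bond breaks, a carbon-nitrogen bond breaks and a carbon-nitrogen single bond becomes a double bond: this step and the other members of its class, steps that start from one molecule, taken from two public data sets and computed anew, share this pattern of bonds. The sorting looks at the changing bonds and at which of them share an atom, at nothing beyond in the molecule; the members hold up to 10 non-hydrogen atoms.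

Now the labels. One molecule goes in and two come out, with no formal charge on either side. C8 and C9 stand at the two ends of the chain, with C6 and N5 between them, and C8-C9 is the new bond. C6-C9 breaks, which takes the alkyne off C6. N5-C8 breaks too, which takes the nitrogen off the acid carbon. N5-C6 rises to a double bond. At the saddle point the four reacting atoms form a ring of four atoms. On the product side, C8 now bears the alkyne in place of N5, and with its two oxygens that makes propiolic acid, a carboxylic acid. C6 now bears two partners, oxygen and N5, each by a double bond, and N5 bears its hydrogen: that molecule is isocyanic acid.

The two barriers are taken from the minimum at the reactant end of the path; one level serves throughout, B3LYP-D3(BJ)/def2-SVP, for geometries and harmonic frequencies too; free energies are for an ideal gas at 1 atm, 298.15 K; in this class one molecule passes through the saddle point. From electronic to Gibbs free energy a barrier adds three changes: zero-point energy, thermal enthalpy, and entropy times minus the temperature. This step's barrier is 77.9 kcal/mol in electronic energy and 74.3 kcal/mol in free energy: a correction of -3.6 kcal/mol. -0.1 kcal/mol is the entropy term by itself: translation and nearly all rotation of the single molecule carry through to the saddle point unchanged. Over 151 counted steps of the class: a median correction of -3.0 kcal/mol, -4.1 kcal/mol to -1.5 kcal/mol for four in five; this step's correction lies inside that range. An estimate for a further step of the class: its electronic barrier with 3.0 kcal/mol taken off, give or take 1.5 kcal/mol; at least four counted steps in five bear that out. The rule's answer for this step is 74.9 kcal/mol, the calculated barrier 74.3 kcal/mol; they part by 0.6 kcal/mol: inside the margin.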